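Which bonds have to be made and broken in `Clc1cccc(-c2cc[n:4][c:9]([N:3]=[N+:2]=[N-:5])c2)c1>>Clc1cccc(-c2cc[n:4]3[n:5][n:2][n:3][c:9]3c2)c1`?

As drawn, from left to right, this step is an azide-tetrazole ring closure.

The bond to be made is N4-N5, and the drawing marks no bond to be broken. Let us take the two atoms in turn. N4 is the ring nitrogen of a pyridine, with two ring neighbours in the reactant: C9 and a carbon that carries a hydrogen. N5 is the terminal nitrogen of the azide group, which is attached to C9 through N3, with N2 in the middle of the chain. As drawn, N2 carries a formal positive charge and N5 a formal negative charge in the reactant, and the product is drawn with neither charge. The product is an isomer of the reactant. Its new ring has five atoms, N4, N5, N2, N3 and C9, which makes four nitrogens and one carbon. That ring shares N4 and C9 with the six-membered ring, and N4 now has three ring neighbours. C9-N3, a single bond in the reactant as drawn, gains double-bond character in the product. The other ring neighbour of C9 is a carbon that carries a hydrogen. Across the pyridine ring from N4 stands a carbon bearing a phenyl ring, and that phenyl ring has a chlorine meta to the link between the two rings.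

Barriers are told in electronic energy, at B3LYP-D3(BJ)/def2-SVP; every structure stays as optimised in the gas phase; a solvent model changes the energy alone; each barrier stands above the reactant at its lowest located minimum. In the gas phase this step's barrier is 20.7 kcal/mol; in a conductor-like polarizable continuum model of toluene it is 19.9 kcal/mol: the change of medium shifts the barrier by -0.8 kcal/mol. With 414 steps of this class counted, the median shift of the barrier is -0.6 kcal/mol; eight of ten lie between -0.9 kcal/mol and -0.2 kcal/mol; this step belongs to those counted and lies within that span. For a further step that belongs to this class, the barrier in the conductor-like model of toluene is estimated as the one in the gas phase less 0.6 kcal/mol, plus or minus 0.4 kcal/mol (so far does the span reach from its median); the margin speaks of the shift alone and leaves open whether the continuum model is right; the margin of this class is larger than half of its median shift (0.4 kcal/mol against 0.6 kcal/mol): in eight of ten counted steps the barrier shifts the same way, by -0.9 kcal/mol at one end and -0.2 kcal/mol at the other. Carried out on this step, the rule gives 20.7 kcal/mol less 0.6 kcal/mol, that is 20.1 kcal/mol; computed in the conductor-like model of toluene, the barrier is 19.9 kcal/mol, so that 0.2 kcal/mol lies between the two, inside the margin; had nothing been taken off, 0.8 kcal/mol would lie between the two.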